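In `CC[C:1]1=[CH:7][CH:5]=[CH:4]C1.N#C[C:8]#[CH:6]>>CC[C@:1]12C[C@H:4]([CH:5]=[CH:7]1)[CH:6]=[C:8]2C#N` the bonds to be made are C1-C8 and C4-C6.

The step drawn here, read from left to right, is a Diels-Alder reaction with an alkyne as the dienophile.

Which molecule brings which atoms? The diene is `CC[C:1]1=[CH:7][CH:5]=[CH:4]C1`, a ring of five carbons. Its double bonds are C1-C7 and C5-C4, joined through the single bond C7-C5. The fifth ring atom is an unlabelled methylene group that links C4 back to C1. The alkyne is `[CH:6]#[C:8]C#N`, and its triple bond is C8-C6.

What sits at the reacting atoms? C1 bears the ethyl group and the ring methylene group, and C4 bears a hydrogen and the same methylene group. C8 bears the cyano group and C6 a hydrogen. The new bond C1-C8 joins the atom with the ethyl group to the atom with the cyano group. The new bond C4-C6 joins the two atoms that each bear a hydrogen.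

What becomes of the bonds already there? None of them breaks. C7-C5 rises to a double bond. C1-C7 drops to a single bond, and so does C5-C4. C8-C6 drops from a triple to a double bond. In the transition state the reacting atoms C1, C7, C5, C4, C6 and C8 form a ring of six atoms.

What is new in the product, `CC[C@:1]12[CH:7]=[CH:5][C@H:4]([CH:6]=[C:8]1C#N)C2`? It is bicyclic: a new six-membered carbon ring runs through C1, C7, C5, C4, C6 and C8, and the methylene group spans it as a one-carbon bridge between C1 and C4. C1 now has four carbon neighbours, and C4 keeps its hydrogen; both are stereocentres.

Counted from the separated molecules: electronic energies, gas phase, geometries from B3LYP-D3(BJ)/def2-SVP throughout.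

+0.7 kcal/mol: by so much this step's barrier moves from M06-2X/def2-TZVP, 15.3 kcal/mol, to ωB97M-V/def2-TZVP, 16.0 kcal/mol.

For that change the class's median is +0.1 kcal/mol over 78 steps computed alike; eight of ten lie between -0.5 kcal/mol and +0.7 kcal/mol; this step lies at the upper edge of that span.

Between M06-2X/def2-TZVP and ωB97M-V/def2-TZVP the class's median move is small, +0.1 kcal/mol: on a next step of this class computed alike it is the allowance that counts: 0.6 kcal/mol around the barrier at M06-2X/def2-TZVP with the median added, as in eight of ten or more of these steps.

For this step the sum is 15.4 kcal/mol and the barrier at ωB97M-V/def2-TZVP 16.0 kcal/mol: 0.6 kcal/mol apart, within the allowance; taken as it is, the barrier at M06-2X/def2-TZVP misses that at ωB97M-V/def2-TZVP by 0.7 kcal/mol; this step is itself among the 78 steps counted.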